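Two bonds have to be made in `FC(F)(F)[C:2]#[N+:5][O-:3].C/[CH:7]=[CH:6]/C=O>>C[C@H:7]1[C:2](C(F)(F)F)=[N:5][O:3][C@@H:6]1C=O`: C2-C7 and O3-C6. None has to be broken outright as drawn. The C2-N5 triple bond drops to a double bond and the C7-C6 double bond drops to a single bond, while O3-N5 is drawn as a single bond on both sides.

Take the partners in turn. The nitrile oxide carries a trifluoromethyl group on C2, and its chain of three atoms runs from C2 through N5 to O3, with a formal positive charge on N5 and a formal negative charge on O3. The two ends of that chain are the atoms that take up the new bonds. In the other partner, C7 bears a methyl group and C6 bears the aldehyde group, and these two substituents are drawn trans across C7-C6.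

The pairing as drawn joins the carbon end of the nitrile oxide to the carbon that bears the methyl group, and its oxygen end to the carbon that bears the aldehyde group. The aldehyde group appears unchanged on both sides, and the trifluoromethyl group stays on C2.

Now walk around the product as drawn. C2 is double-bonded to N5, N5 is bonded to O3, O3 to C6, C6 to C7, and C7 back to C2, so a ring of five atoms closes. The formal charges on N5 and O3 are absent from this structure, and C7 and C6 are stereocentres, each carrying one hydrogen. At the saddle point of this step the aldehyde's carbonyl group is s-cis to the reacting double bond, and the reacting atoms form a ring of five atoms.

Each number in a solvent rests on single points at the gas-phase geometries, in electronic energy at B3LYP-D3(BJ)/def2-SVP, and is set against the gas phase; the barrier is counted from the complex of the two partners; up to 0.5 kcal/mol counts as about the same. For this addition the calculation finds a barrier of 12.0 kcal/mol in the gas phase. For acetonitrile, the conductor-like model lowers the barrier by 0.2 kcal/mol; SMD raises it by 0.1 kcal/mol: both count as about the same as in the gas phase. For toluene, the conductor-like model lowers the barrier by 0.1 kcal/mol; SMD raises it by 0.5 kcal/mol: both count as about the same as in the gas phase. Between the two solvents in the conductor-like model the barrier differs by 0.1 kcal/mol, which counts as about the same. The charges are IAO charges. The labelled atoms are C2, N5 and O3 of the nitrile oxide and C6 and C7 of the other partner; at them C2-C7 and O3-C6 form, C2-N5 drops to a double bond and C7-C6 drops to a single bond. Signs aside, the labelled atoms bear 0.19 e less charge at the transition state than at the reactant end of the path. Take 100 steps computed alike whose labelled atoms bear over 0.10 e less charge, signs aside, at the transition state: acetonitrile in the conductor-like model lowers the barrier in 31 of them, leaves it about the same in 36 and raises it in 33; this step is among the 36 with about the same barrier; in SMD acetonitrile leaves this step's barrier about the same.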